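`C[SiH:1](C)[CH2:2][C:6](C(F)F)=[O:7]`

Si1-O7 has to be made and Si1-C2 has to be broken, and the reaction that asks for this pair of changes is drawn as `C[SiH:1](C)[CH2:2][C:6](C(F)F)=[O:7]>>C[SiH:1](C)[O:7][C:6](C(F)F)=[CH2:2]`. As drawn, from left to right, this step is a 1,3-shift of a silyl group from carbon to oxygen.

The reactant is a ketone. Its carbonyl carbon, C6, bears O7 through a double bond, and it has two carbon neighbours: the carbon of the difluoromethyl group and the methylene carbon C2. C2 carries two hydrogens and joins C6 to the silicon atom Si1. Si1 bears two methyl groups and one hydrogen, and its fourth bond goes to C2. On this side O7 has C6 as its one neighbour, and silicon and oxygen are unconnected.

The product is a silyl enol ether. Si1 has kept both methyl groups and its hydrogen, and its fourth bond now goes to O7. O7 links Si1 and C6. C6 still bears the difluoromethyl group, and C2 has become a methylene end, with two hydrogens and no silicon atom on it. No atom enters or leaves, so reactant and product are isomers.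

Four bonds differ between the two structures. Si1-O7 forms and Si1-C2 breaks. C2-C6 rises to a double bond, and C6-O7 drops to a single bond. The reacting atoms are therefore four: Si1, C2, C6 and O7. The silyl group moves from C2 to O7, across C6, which stays bonded to both.

At the reacting atoms, the step bears a silicon with two methyl groups and one hydrogen at one end, and a difluoromethyl group on C6 in the middle. C2 bears nothing beyond its two hydrogens, and O7 bears nothing beyond the atoms already named.

What the drawn structures give is the connectivity at the two ends of the step. How far each bond has changed at the saddle point is a matter for the path followed from that saddle point down to both ends.

Counted from the minimum at the reactant end of the path, the energies are electronic, at B3LYP-D3(BJ)/def2-SVP in the gas phase; how far a bond has come is measured by the share made of its change in Wiberg bond order from end to end of the path. 37.0 kcal/mol up to the saddle point, -9.8 kcal/mol from end to end of the path. The saddle point in numbers: Si1-O7 2.02 Å (bond order 0.38) and Si1-C2 2.30 Å (bond order 0.35). The 136 steps of its class, computed alike, have a median of 54% for how far the two forming and breaking bonds have come at the saddle point, and eight of ten lie between 52% and 55%; here it is 53% on the mean: this step lies at the lower edge of that span, within a point of its end. These steps split at their median reaction energy, -7.9 kcal/mol: the more downhill half has its saddle points at a median of 53%, the other half at 54%: within a point of each other: in this class the two halves do not part; this step is of the more downhill half. Three classes, computed alike and ordered by their median reaction energies, each with that median and, behind it, the median of how far the bonds have come at its saddle points: an allylboration of an aldehyde, 88 steps: -35.9 kcal/mol, 38%; a transfer of two hydrogens from an amine borane to a carbonyl group, 151 steps: -16.4 kcal/mol, 38%; this step's class, 136 steps: -7.9 kcal/mol, 54%. Within 2 points of the median of this step's class: there lie eight of ten or more of its steps, and so much a next step of the class has to allow for.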